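What does this borane adduct do in this step, and how high is its barrier?

Let us begin with the groups at the reacting atoms, as drawn in `N#Cc1ccc(/[CH:9]=[O+:5]/[BH3-:1])cc1>>N#Cc1ccc([CH2:9][O:5][BH2:1])cc1`. The step drawn here, read from left to right, is a hydride shift from boron to carbon in the Lewis adduct of a borane and a carbonyl compound. On the left, C9 carries one hydrogen and a benzene ring, and that ring has a cyano group at the position para to C9. C9 is double-bonded to O5, and O5 is bonded to B1, which carries three hydrogens, H1 among them. The formal charges stand on these two neighbours: plus on O5, minus on B1. On the right, both charges are gone and the molecule is neutral. H1 passes from B1 to C9: the B1-H1 bond breaks and the H1-C9 bond forms. C9-O5 drops to a single bond. C9 now carries two hydrogens and is bonded to the ring and to O5, while B1 has two hydrogens and O5 as its three neighbours.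

Barriers are told in electronic energy, at B3LYP-D3(BJ)/def2-SVP; as its zero a barrier has the reactant at its lowest located minimum; nothing was optimised in a solvent model: the gas-phase geometries are kept, and the energy in such a model is computed on them as they are. For this step the calculation gives a barrier of 18.6 kcal/mol in a conductor-like polarizable continuum model of acetonitrile and of 19.1 kcal/mol in the SMD (solvation model based on density) continuum model of acetonitrile; the shift with the change of model is +0.5 kcal/mol. In the class as counted, 257 steps, the shift of the barrier has +0.6 kcal/mol as its median and +0.3 kcal/mol to +0.8 kcal/mol as the span of eight in ten; this step is one of the counted; it lies within that span. Turning to a further step of this class, the barrier in the conductor-like model of acetonitrile plus 0.6 kcal/mol serves as the estimate of the one in the SMD model of acetonitrile; that estimate has a margin of 0.3 kcal/mol, the farthest that the span runs from its median; no error of a continuum model is in that margin, only the spread of the shift. On the present step 18.6 kcal/mol plus 0.6 kcal/mol comes out at 19.2 kcal/mol; the calculation in the SMD model of acetonitrile gives 19.1 kcal/mol, and that leaves 0.1 kcal/mol, inside the margin; the barrier in the conductor-like model of acetonitrile, left as it is, lies 0.5 kcal/mol from the value computed in the SMD model of acetonitrile.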